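What can be read off the drawings before any energy is asked for? In `COC(=O)[N-:7][N+:9](C)=[CH2:2]` the methylene carbon C2 is doubly bonded to N9, which carries a methyl group and the positive formal charge. N9 is bonded to N7, which carries the negative formal charge and the methyl ester group. In `C[CH:3]=[CH2:5]` C3 bears a methyl group and C5 is an unsubstituted methylene end. C2-C3 forms and N7-C5 forms, and the product `COC(=O)[N:7]1[N:9](C)[CH2:2][C@@H:3](C)[CH2:5]1` holds a five-membered ring.

How high should the climb be? The forecaster reasoned that the alkene would donate into an empty orbital of the three-atom unit. It thought the ester group on N7 would make that unit a reasonably good acceptor. The forecaster judged propene to be unactivated, so it expected a barrier of middling height. For the reaction energy, the forecaster argued that trading two pi bonds for two sigma bonds should release much energy. It expected the delocalisation given up in the charged partner to trim that release.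

Which number is meant by the barrier has to be fixed beforehand: what follows is electronic energy at ωB97M-V/def2-TZVP on geometries from B3LYP-D3(BJ)/def2-SVP in the gas phase wherever nothing else is named, with each barrier counted from the separated molecules. The endo saddle point stands at a barrier of 8.6 kcal/mol in electronic energy above the separated molecules at ωB97M-V/def2-TZVP//B3LYP-D3(BJ)/def2-SVP in the gas phase. On the height of the climb, the blind forecast of 16.0 kcal/mol for the barrier in electronic energy above the separated molecules at ωB97M-V/def2-TZVP//B3LYP-D3(BJ)/def2-SVP in the gas phase was 7.4 kcal/mol too high. The blind forecast of -38.0 kcal/mol for the reaction energy in electronic energy between the separate, relaxed molecules of the two sides at ωB97M-V/def2-TZVP//B3LYP-D3(BJ)/def2-SVP in the gas phase was 13.6 kcal/mol too high.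

What does the kind of energy do to this number? As a next rung, going from electronic energy to electronic energy with zero-point energy at B3LYP-D3(BJ)/def2-SVP in the gas phase raises the barrier, counted from the separated molecules, by 1.7 kcal/mol. The enthalpy of activation is the enthalpy of the saddle point minus the enthalpy of the reactants. For this step going from electronic energy to enthalpy at B3LYP-D3(BJ)/def2-SVP in the gas phase moves the barrier, counted from the separated molecules, by 1.0 kcal/mol, which counts as about the same. With the free energy, going from electronic energy to free energy (harmonic, 1 atm) at B3LYP-D3(BJ)/def2-SVP in the gas phase raises the barrier, counted from the separated molecules, by 14.4 kcal/mol. Treating the low modes after Grimme and changing the standard state leaves a barrier of 21.2 kcal/mol in free energy (low modes after Grimme, 1 M) above the separated molecules at ωB97M-V/def2-TZVP//B3LYP-D3(BJ)/def2-SVP in the gas phase.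

What do other levels give for the same geometries? Side by side, on the geometries optimised at B3LYP-D3(BJ)/def2-SVP, the saddle point's and those of the minima on both sides, the barrier in electronic energy above the separated molecules in the gas phase comes to 3.0 kcal/mol at B3LYP-D3(BJ)/def2-SVP, 7.5 kcal/mol at B3LYP-D3(BJ)/def2-TZVP, 7.4 kcal/mol at ωB97X-D/6-311+G(d,p), 5.1 kcal/mol at ωB97X-D/def2-SVP and 8.6 kcal/mol at ωB97M-V/def2-TZVP. And what of the medium? For the polar one, going from the gas phase to the SMD (solvation model based on density) continuum model of acetonitrile at B3LYP-D3(BJ)/def2-SVP, in electronic energy, raises the barrier, counted from the separated molecules, by 2.5 kcal/mol. For the other, going from the gas phase to the SMD (solvation model based on density) continuum model of toluene at B3LYP-D3(BJ)/def2-SVP, in electronic energy, moves the barrier, counted from the separated molecules, by 1.0 kcal/mol, which counts as about the same.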